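`C[C:6]1(C)[CH2:9][N:4](c2ccc(C(F)(F)F)cc2)[C:1]1=O`

Note to self, drawing first: two methyl groups sit on C6, and C9 next to it is a methylene. C1 carries the carbonyl oxygen, and N4 carries a phenyl ring with a trifluoromethyl group para to the nitrogen. The step as drawn: `C[C:6]1(C)[CH2:9][N:4](c2ccc(C(F)(F)F)cc2)[C:1]1=O>>C[C:6](C)=[CH2:9].O=[C:1]=[N:4]c1ccc(C(F)(F)F)cc1`. As drawn, from left to right, this step is a [2+2] cycloreversion of a beta-lactam to an alkene and an isocyanate.

On the left stands one molecule, `C[C:6]1(C)[CH2:9][N:4](c2ccc(C(F)(F)F)cc2)[C:1]1=O`, with a four-membered ring of three carbons and one nitrogen. On the right stand two molecules: the alkene `[CH2:9]=[C:6](C)C` and the isocyanate `O=[C:1]=[N:4]c1ccc(C(F)(F)F)cc1`. Two bonds break, C6-C1 and C9-N4, and they lie on opposite edges of the ring. Reading the labels across, the ring splits into a C6-C9 fragment and an N4-C1 fragment. No pair of atoms is joined on the right that was unjoined on the left, so the new bonding on the product side sits in two links that already exist. C6-C9 rises to a double bond. N4-C1 rises to a double bond as well. C1, the carbonyl carbon of the ring, ends as the central carbon of the isocyanate, with a double bond on each side. C6 ends as the disubstituted alkene carbon, and C9 as the methylene end of that alkene. N4 ends as the isocyanate nitrogen. No formal charge appears on either side of the drawing.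

In this class one molecule becomes two; each reaction energy is the difference between the separate, relaxed molecules of the two sides: what the product side has, less what the reactant side has; the level is B3LYP-D3(BJ)/def2-SVP in the gas phase, for geometries and harmonic frequencies too; each species counts as an ideal gas at 1 atm, 298.15 K; what is called the entropy term is minus the temperature times the change of entropy: plus where entropy is lost, minus where it is gained. This step's reaction energy: 20.0 kcal/mol in electronic energy, 2.6 kcal/mol in free energy; the correction is -17.4 kcal/mol. One molecule ends as two, so vibration has turned into free motion: the entropy term alone comes to -14.3 kcal/mol; what is left of the correction, -3.1 kcal/mol, is zero-point energy and thermal enthalpy. Over all 8,900 computed steps in which one molecule becomes two, whatever their class, none larger than 27 non-hydrogen atoms, -15.2 kcal/mol is the median correction, and from -17.1 kcal/mol to -13.4 kcal/mol lie four in five; for a similar step of a class not counted here the rule by the count of molecules says: take 15.2 kcal/mol off its electronic reaction energy; margin 1.9 kcal/mol. That margin comes from the steps counted, most of which lose a small molecule, and does not hold for every class: many steps that split a molecule take off about 18 kcal/mol. Counting this class alone, 46 steps give a median correction of -16.8 kcal/mol, four in five between -17.9 kcal/mol and -16.2 kcal/mol; this step's own correction lies inside that range. Knowing the class sharpens the estimate: take 16.8 kcal/mol off the electronic reaction energy of a further step to reach the one in free energy, margin 1.1 kcal/mol (how far that range reaches from its median: at least four in five of the counted steps stay within that margin); the margins told here describe the correction's spread, not the reaction energy's accuracy. On this step, by the count of molecules alone, 20.0 kcal/mol less 15.2 kcal/mol gives 4.8 kcal/mol, which lies 2.2 kcal/mol from the computed 2.6 kcal/mol: outside the count's margin of 1.9 kcal/mol. By the class's rule the estimate is 20.0 kcal/mol less 16.8 kcal/mol, or 3.2 kcal/mol: a gap of 0.6 kcal/mol to the computed 2.6 kcal/mol, inside that rule's margin of 1.1 kcal/mol; the nearer estimate is the class's.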